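Student: How high does the barrier come out when `CCNC(C)N` expels ammonia in one step, and what does the saddle point look like?

Let us begin with what somebody could see who had only the drawn structures, and what stayed hidden. Visible was the reaction itself, `C[CH2:3][NH:6][CH:7](C)[NH2:4]>>C/[CH:3]=[NH+:6]\[CH-:7]C.[NH3:4]`. Visible too were the bonds that change: N4-H3 forms, while C7-N4 breaks and C3-H3 breaks. The hydrogen H3 sits on C3, the amino nitrogen N4 sits on C7, and N6 links the two carbons. As drawn, the product `C/[CH:3]=[NH+:6]\[CH-:7]C` carries a formal positive charge on N6 and a formal negative charge on C7, and the second product is ammonia, `N`. Hidden was every energy, every distance and every bond order of the calculation.

From that alone a forecaster went to work. The forecaster reasoned that the hydrogen would have to travel through a small ring made of C3, N6, C7, N4 and H3, and that such a ring should be a costly geometry for the transfer. It thought the charged product would get scant support from its two methyl groups in the absence of any surroundings, so it expected the products to lie high above the reactant. The forecaster argued that protonation of the amino group and its departure would have to happen in one motion, so the leaving group should receive scant help. From these two costs the forecaster concluded that the barrier should be large. The forecaster inferred that the transition state should already carry much of the charge separation, so it expected a late saddle point. For the geometry it expected the bond from C3 to H3 to be largely broken, and it guessed that H3 would stand closer to the accepting nitrogen than to the donating carbon.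

Now to the calculation, starting with geometry. In the optimised saddle point the reacting atoms form a ring of five atoms, with a single imaginary frequency of 723i cm-1. The new bond to nitrogen comes first in our walk round that ring: the structure has N4-H3 measuring 1.15 Å at the transition state, beside N4-H3 measuring 1.03 Å at the product end of the path. On this distance, the blind forecast of 1.28 Å for N4-H3 at the transition state came out 0.13 Å too long, which counts as a hit. The bond that gives the hydrogen up starts with C3-H3 measuring 1.10 Å at the reactant end of the path, and the saddle point shows C3-H3 measuring 1.72 Å at the transition state. The forecast of 1.42 Å for C3-H3 came out 0.30 Å too short. The third bond, the one to the leaving nitrogen, goes from C7-N4 measuring 1.47 Å at the reactant end of the path to C7-N4 measuring 2.03 Å at the transition state.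

Lengths alone leave open how far each bond has come, and for that we turn to bond orders; by bond order is meant the Wiberg bond order in the IAO basis, by charge the IAO charge, at B3LYP-D3(BJ)/def2-SVP. For the hydrogen transfer, N4-H3 has made 70% of its change in bond order at the transition state, and C3-H3 has made 71% of its change in bond order. For the leaving group, C7-N4 has made 60% of its change in bond order. Across the set, on average the three forming and breaking bonds stand at 67% of their change in bond order. Regarding where the saddle point lies on the path, the blind forecast that the transition state would be late holds: the saddle point is late.

What remains is your question about height. A word on convention is needed here: energies are given in electronic energy at ωB97M-V/def2-TZVP//B3LYP-D3(BJ)/def2-SVP in the gas phase, unless something else is named, and a barrier is counted from the minimum at the reactant end of the path. The two ends of the path are separated by a 44.8 kcal/mol reaction energy in electronic energy between the minima at the two ends of the path at ωB97M-V/def2-TZVP//B3LYP-D3(BJ)/def2-SVP in the gas phase. The climb to the saddle point comes out as a 74.5 kcal/mol barrier in electronic energy above the minimum at the reactant end of the path at ωB97M-V/def2-TZVP//B3LYP-D3(BJ)/def2-SVP in the gas phase. As to that height, the blind forecast of 58.0 kcal/mol for the barrier in electronic energy above the minimum at the reactant end of the path at ωB97M-V/def2-TZVP//B3LYP-D3(BJ)/def2-SVP in the gas phase came out 16.5 kcal/mol too low.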